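I start with the groups at the reacting atoms in `[CH:7]#[N+:5][NH-:3].C[Si](C)(C)C[C:6]#[CH:2]>>C[Si](C)(C)C[c:6]1[cH:7][n:5][nH:3][cH:2]1`. As drawn, from left to right, this step is a 1,3-dipolar cycloaddition of a nitrile imine to an alkyne. The nitrile imine `[CH:7]#[N+:5][NH-:3]` is a chain of three atoms, C7, N5 and N3, and each end of the chain carries one hydrogen atom. C7 and N5 share a triple bond, while N5 and N3 share a single bond. As drawn, N5 bears the formal plus charge and N3 bears the formal minus charge. The alkyne `[CH:2]#[C:6]C[Si](C)(C)C` is terminal: C2 bears a hydrogen atom, and C6 bears a methylene group. That methylene group carries a trimethylsilyl group, which puts the methylene carbon between the silicon and C6. Five labelled atoms take part in the step: C7, N5 and N3 from the nitrile imine, and C6 and C2 from the alkyne. The silicon and its methyl groups stay as drawn. Two bonds form, and each joins one end of the nitrile imine to one end of the alkyne. C7-C6 forms between the two carbons, with the silicon-bearing side of the alkyne at C6. N3-C2 forms between the nitrogen that bears a hydrogen atom and the terminal carbon of the alkyne. The product `C[Si](C)(C)C[c:6]1[cH:7][n:5][nH:3][cH:2]1` holds a new five-membered ring with both of these bonds in it and no formal charge on any atom. N3, C7 and C2 each keep their hydrogen atom, and C6 bears the trimethylsilylmethyl group. Both barriers count from the separated molecules, at B3LYP-D3(BJ)/def2-SVP in the gas phase, with geometries and harmonic frequencies of that level; in this class two molecules meet at the saddle point. The energy that vibrations keep at absolute zero, the zero-point energy, differs between starting point and saddle point: that difference is added. This reaction's barrier: 7.9 kcal/mol in electronic energy, 9.2 kcal/mol with zero-point energy; the correction is +1.3 kcal/mol. 108 reactions counted for the class: a median correction of +0.8 kcal/mol, four in five between +0.5 kcal/mol and +1.1 kcal/mol. A margin of 0.3 kcal/mol around the electronic barrier plus 0.8 kcal/mol took in at least four in five of these reactions: keep it for a further reaction. Here: 7.9 kcal/mol plus 0.8 kcal/mol makes 8.7 kcal/mol, against 9.2 kcal/mol computed: 0.5 kcal/mol apart, outside the margin.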